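`c1ccc([N+:4](=[CH2:2])[O-:6])cc1.[CH2:5]=[CH2:7]`

In the reactant on the left, N4 carries a phenyl ring, is joined by a double bond to a methylene end, C2, and is bonded to O6. N4 bears the formal positive charge and O6 the formal negative one. The other reactant is ethene, whose two methylene ends, C5 and C7, carry hydrogens alone. The reaction as drawn is `c1ccc([N+:4](=[CH2:2])[O-:6])cc1.[CH2:5]=[CH2:7]>>c1ccc([N:4]2[CH2:2][CH2:5][CH2:7][O:6]2)cc1`.

As drawn, from left to right, this step is a 1,3-dipolar cycloaddition of a nitrone to an alkene.

Read from the drawing, C2-C5 forms at one end of the ethene and O6-C7 forms at the other. C2-N4 drops to a single bond, and C5-C7 drops to a single bond. The product holds a ring of five atoms, C2, N4, O6, C7 and C5, and the phenyl ring stays on N4. In the calculation, the reacting atoms form a ring of five atoms at the saddle point.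

The saddle point and the minima on both sides were optimised at B3LYP-D3(BJ)/def2-SVP, in the gas phase. Every other level in this discussion is a single point on those geometries. What such a comparison offers is limited: it gives the number that each level assigns to this one saddle point, and it ranks none of the levels. Two questions are open. How high is the barrier at the level of the optimisation? And what barrier and reaction energy does each other level give on the same geometries, and how far does each barrier stand from the first?

Unless something else is named, barriers are counted from the separated molecules and given in electronic energy, in the gas phase, at B3LYP-D3(BJ)/def2-SVP. The calculation gives the step a 3.7 kcal/mol barrier at B3LYP-D3(BJ)/def2-SVP in the gas phase, in electronic energy, above the separated molecules. Over the whole step it finds a reaction energy of -37.5 kcal/mol at B3LYP-D3(BJ)/def2-SVP in the gas phase, in electronic energy, between the separate, relaxed molecules of the two sides.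

The next level keeps the basis set of the optimisation and changes the functional. It yields a 2.3 kcal/mol barrier at PBE0-D3(BJ)/def2-SVP//B3LYP-D3(BJ)/def2-SVP in the gas phase, in electronic energy, above the separated molecules. Going from B3LYP-D3(BJ)/def2-SVP to PBE0-D3(BJ)/def2-SVP//B3LYP-D3(BJ)/def2-SVP, in electronic energy in the gas phase, lowers the barrier, counted from the separated molecules, by 1.4 kcal/mol. For the whole step, this single point comes to a reaction energy of -45.6 kcal/mol at PBE0-D3(BJ)/def2-SVP//B3LYP-D3(BJ)/def2-SVP in the gas phase, in electronic energy, between the separate, relaxed molecules of the two sides.

Two levels remain, and they share one functional and differ in basis set. The first of them brings a 9.0 kcal/mol barrier at ωB97X-D/6-311+G(d,p)//B3LYP-D3(BJ)/def2-SVP in the gas phase, in electronic energy, above the separated molecules. Going from B3LYP-D3(BJ)/def2-SVP to ωB97X-D/6-311+G(d,p)//B3LYP-D3(BJ)/def2-SVP, in electronic energy in the gas phase, raises the barrier, counted from the separated molecules, by 5.3 kcal/mol. The same single point yields a reaction energy of -38.4 kcal/mol at ωB97X-D/6-311+G(d,p)//B3LYP-D3(BJ)/def2-SVP in the gas phase, in electronic energy, between the separate, relaxed molecules of the two sides.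

The remaining basis set completes the series, and with it the calculation reaches a 10.1 kcal/mol barrier at ωB97X-D/def2-TZVP//B3LYP-D3(BJ)/def2-SVP in the gas phase, in electronic energy, above the separated molecules. Going from B3LYP-D3(BJ)/def2-SVP to ωB97X-D/def2-TZVP//B3LYP-D3(BJ)/def2-SVP, in electronic energy in the gas phase, raises the barrier, counted from the separated molecules, by 6.4 kcal/mol. Closing the series is a reaction energy of -37.8 kcal/mol at ωB97X-D/def2-TZVP//B3LYP-D3(BJ)/def2-SVP in the gas phase, in electronic energy, between the separate, relaxed molecules of the two sides.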